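Start with what stands at the reacting atoms in `O=[S@:1]1[CH2:7][CH:9]=[CH:4][C@@H:8](c2ccc(Br)cc2)[O:2]1>>O=[S:1]=[O:2].Brc1ccc(/[CH:8]=[CH:4]\[CH:9]=[CH2:7])cc1`: C8 carries a para-bromophenyl group and one hydrogen, C7 is a methylene, and S1 carries an oxygen outside the ring. The step drawn here, read from left to right, is a retro-hetero-Diels-Alder loss of sulfur dioxide from a sultine to a diene. What does the reactant look like? The sultine `O=[S@:1]1[CH2:7][CH:9]=[CH:4][C@@H:8](c2ccc(Br)cc2)[O:2]1` is a six-membered ring, and going round it you meet S1, C7, C9, C4, C8 and O2. S1 has three neighbours: the outer oxygen by a double bond, and O2 and C7 by single bonds. The ring holds one carbon-carbon double bond, between C9 and C4, with the methylene C7 on one side of it and C8 on the other. O2 links C8 to S1, and the para-bromophenyl group therefore stands on the carbon that bears the ring oxygen. Both S1 and C8 are drawn as stereocentres.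

Which bonds have to change? Two bonds of the ring break: C7-S1 is lost, and C8-O2 breaks. C9-C4 drops to a single bond. C7-C9 rises to a double bond, C4-C8 rises to a double bond, and O2-S1 rises to a double bond. At the saddle point the reacting atoms form a ring of six atoms, and the transition state is exo.

What comes out? You get sulfur dioxide `O=[S:1]=[O:2]`, with S1 now doubly bonded to both oxygens, and the diene `[CH2:7]=[CH:9]/[CH:4]=[CH:8]\c1ccc(Br)cc1`, with C7 as its terminal methylene and C8 bearing the para-bromophenyl group and one hydrogen. Its C4-C8 double bond is drawn Z, and neither S1 nor C8 remains a stereocentre.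

On geometries from B3LYP-D3(BJ)/def2-SVP throughout: electronic energies in the gas phase, with barriers from the reactant at its lowest located minimum. The barrier of this step: 27.3 kcal/mol at M06-2X/def2-TZVP; 27.4 kcal/mol at ωB97M-V/def2-TZVP; the move, +0.1 kcal/mol. Of its class 78 steps are computed alike: for them that move has a median of -0.1 kcal/mol, and eight of ten lie between -0.9 kcal/mol and +0.5 kcal/mol: this step lies inside that span. The class's median move, -0.1 kcal/mol, is small: what counts on a next step of this class computed alike is the allowance: the barrier at M06-2X/def2-TZVP with the median added came within 0.8 kcal/mol of the barrier at ωB97M-V/def2-TZVP in eight of ten or more of these steps. This step's own sum, 27.2 kcal/mol, misses its barrier at ωB97M-V/def2-TZVP by 0.2 kcal/mol: within the allowance.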